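Drawn for later use: `C[C:7]1([OH:3])C[CH2:13]1.O=C[CH:10]=[O:9]>>C[C:7](C[CH2:13][CH:10](C=O)[OH:9])=[O:3]`, the first reaction, and `N[C:4](O)=[O:14].O=[C:12]=[N:2]O>>N[C:4]1(O)[O:14][C:12](=O)[N:2]1O`, the second reaction.

Labelled atoms of the first reaction, one molecule at a time. C7 is a carbon of a three-membered ring of carbons; it carries a methyl group and the hydroxyl oxygen O3, and H3 is the hydrogen on O3. C13 is a ring methylene bonded to C7. The third ring atom is another methylene, unlabelled, bonded to both C7 and C13. So this molecule is a cyclopropane with a methyl group and a hydroxyl group on the same ring carbon. In the other molecule, C10 is an aldehyde carbon and O9 is its carbonyl oxygen. C10 is bonded directly to an unlabelled formyl group, which makes this a dialdehyde with its two carbonyl groups on neighbouring carbons.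

Labelled atoms of the second reaction. C4 is the carbon of carbamic acid, carrying an amino group, a hydroxyl group and the carbonyl oxygen O14. C12 is the middle atom of a cumulated unit, double-bonded on one side to an unlabelled oxygen and on the other to N2. N2 carries a hydroxyl group of its own.

Now the arrow, starting with the cyclopropane. C7-C13 breaks, and the three-membered ring opens there. C13-C10 forms, tying the old ring methylene to the aldehyde carbon. O3-H3 breaks and O9-H3 forms, which moves H3 from one oxygen to the other. C7-O3 rises to a double bond, so C7 ends as a ketone carbon. C10-O9 drops to a single bond, so C10 ends as a carbon bearing a hydroxyl group. The unlabelled formyl group comes through untouched. The product `C[C:7](=[O:3])C[CH2:13][CH:10]([OH:9])C=O` is an open chain of six carbons: methyl, the ketone carbon C7, the unlabelled methylene, C13, C10, then the formyl carbon. Ketone and hydroxyl group are both there at the end, and the ring is gone. At the transition state the reacting atoms form a ring of six atoms: C7, C13, C10, O9, H3 and O3.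

Then the carbamic acid and its partner. C4-N2 forms and O14-C12 forms. C4-O14 drops to a single bond, and N2-C12 drops to a single bond. As drawn, nothing breaks here outright. The product `N[C:4]1(O)[O:14][C:12](=O)[N:2]1O` holds a four-membered ring of C4, O14, C12 and N2. C4 keeps its amino and hydroxyl groups, N2 keeps its hydroxyl group, and C12 keeps its unlabelled carbonyl oxygen. At the transition state the reacting atoms form a ring of four atoms, the same four that make up that product ring.

Reading the two drawings across: each has two bonds that form, and each turns a carbonyl group of a starting molecule into a singly bonded oxygen. Beyond that they part ways. The cyclopropane ring is opened to give a chain, whereas the carbamic acid ends up in a new ring. Nitrogen appears in the second reaction alone.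

Side by side, in the first reaction a hydrogen is among the atoms whose bonds form or break, in the second reaction none is; both start from two molecules and end as one; the two are paired because their electronic barriers lie within 5.0 kcal/mol, their heavy atoms within three, they share no molecule and are not of one class.

The hydrogens of the first reaction sit on the methyl group, the ring methylenes, the hydroxyl oxygen and the two aldehyde carbons; those of the second reaction sit on the amino nitrogen and the two hydroxyl oxygens.

All barriers here stand at ωB97M-V/def2-TZVP on geometries from B3LYP-D3(BJ)/def2-SVP in the gas phase; each barrier is counted from the separated molecules. A frequency calculation at B3LYP-D3(BJ)/def2-SVP gives the zero-point and thermal terms; the temperature is 298.15 K.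

The barrier of the first reaction, kind by kind, in kcal/mol: 21.9 (electronic energy), 21.6 (with zero-point energy), 20.8 (enthalpy), 33.7 (free energy, harmonic, 1 atm), 32.1 (free energy, low modes after Grimme, 1 M).

From electronic energy to free energy, the second reaction's barrier in kcal/mol reads 19.0 (electronic energy), 20.5 (zero-point energy added), 19.5 (enthalpy), 33.1 (free energy, harmonic, 1 atm), 31.5 (free energy, low modes after Grimme, 1 M).

Moving the standard state from 1 atm to 1 M lowers both free-energy barriers by 1.9 kcal/mol at 298.15 K (RT ln 24.46): in each reaction two molecules become one saddle point. What is left of the last step once the standard state is set aside, about +0.2 in the first reaction and about +0.2 kcal/mol in the second, is the low modes' treatment after Grimme.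

The first reaction's barrier is the higher by 2.9 kcal/mol in electronic energy; in free energy (low modes after Grimme, 1 M) no more than 1.0 kcal/mol lies between the two. Zero-point energy changes the first reaction's barrier less the second's by -1.8, the step to enthalpy by +0.2, the step to free energy by -0.7 and the last step by 0.0 kcal/mol: -2.3 kcal/mol in all, from +2.9 kcal/mol in electronic energy to +0.6 kcal/mol in free energy (low modes after Grimme, 1 M); a plus raises the first reaction's barrier against the second's. No other step moves the gap as far as zero-point energy does; in 57 of every 100 pairs of this kind (a hydrogen at the changing bonds in one reaction alone; both from two molecules to one) chosen as this one is, computed alike, in which one step leads at all, the same step leads. With zero-point energy the first reaction's barrier changes by -0.3 and the second reaction's by +1.5 kcal/mol: the lower step is the first reaction's.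

Back on the drawing of the cyclopropane, O3-H3, which breaks, is the hydroxyl bond on the ring carbon C7.

Counted off the drawings, the first reaction has ten bonds to hydrogen at its start and the second four.

Above 2,500 cm-1 the first reaction has ten modes in the two separate molecules and nine at the saddle point, the second four and four; in both the first count equals the number of bonds to hydrogen atoms; O3-H3, the one bond to hydrogen that breaks in the first reaction, stands beside one such mode that is missing at its saddle point; the second reaction has no bond to hydrogen that breaks and keeps every such mode.

The first reaction's zero-point step has -5.3 from the modes above 2,500 cm-1 and +5.0 kcal/mol from all other modes together, the second's -0.2 and +1.7 kcal/mol: the part of the modes above 2,500 cm-1 is the lower in the first reaction.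

In the first reaction all other modes together give back about what the modes above 2,500 cm-1 take.

As in 67 of 100 pairs of this kind, the reaction with a hydrogen among the atoms whose bonds form or break has the lower zero-point step; this share is counted over all pairs of the kind, and asks only which zero-point step is the lower.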